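Student: In `COC(=O)[N-:2]/[N+:4](C)=[N:9]/C.C/[CH:3]=[CH:7]\C>>COC(=O)[N:2]1[N:4](C)[N:9](C)[C@H:3](C)[C@@H:7]1C`, which bonds have to be made and which have to be broken?

Tutor: N9-C3 and N2-C7 are the two bonds to be made, while N9-N4 and C3-C7 each drop to a single bond. As drawn, from left to right, this step is a 1,3-dipolar cycloaddition of an azimine to an alkene. Take the azimine first. It is an open chain of three nitrogens, N2, N4 and N9. N2 carries the negative charge and a methoxycarbonyl group, whose carbonyl carbon is bonded directly to N2. N4, in the middle, carries the positive charge and a methyl group, and a double bond joins it to N9. N9, at the other end, bears a methyl group of its own. The alkene is a chain of four carbons with its double bond between C3 and C7. Each of those two carbons bears one methyl group and one hydrogen, and the two methyl groups stand cis. The formal charges are gone in the product, a saturated ring of five atoms: N2, N4, N9, C3 and C7.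

Both barriers count from the separated molecules, at B3LYP-D3(BJ)/def2-SVP in the gas phase, with geometries and harmonic frequencies of that level; in this class two molecules meet at the saddle point. This step's numbers are for its endo transition state. To the electronic barrier is added the change in zero-point energy, the energy that a molecule's vibrations keep even at absolute zero. This step has an electronic barrier of 6.3 kcal/mol; with zero-point energy it stands at 7.8 kcal/mol: a correction of +1.5 kcal/mol. In the 198 steps counted for this class the median correction is +1.6 kcal/mol, four in five from +1.2 kcal/mol to +2.0 kcal/mol; this step's correction lies inside that range. On a further step of the class add 1.6 kcal/mol to the electronic barrier and keep a margin of 0.4 kcal/mol: that held in at least four of five counted steps. The rule's answer for this step is 7.9 kcal/mol, the calculated barrier 7.8 kcal/mol; they part by 0.1 kcal/mol: inside the margin.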